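Student: How high is the barrier of this step, and how far does that number differ from level to level?

Tutor: Start with the drawing: `c1ccc([C:6]#[N+:7][S-:2])cc1.C[Si](C)(C)[C:9]#[CH:5]>>C[Si](C)(C)[c:9]1[c:6](-c2ccccc2)[n:7][s:2][cH:5]1`. On the left, C6 carries a phenyl ring and is triply bonded to N7, and N7 is bonded to S2, with a formal plus charge on N7 and a formal minus charge on S2. In the partner, C9 carries the trimethylsilyl group and is triply bonded to C5, and C5 carries a hydrogen atom. On the right, those groups stay where they were: the phenyl ring on C6, the trimethylsilyl group on C9, the hydrogen atom on C5. Two bonds form, C6-C9 and S2-C5, and they close a five-membered ring of C6, N7, S2, C5 and C9.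

The step drawn here, read from left to right, is a 1,3-dipolar cycloaddition of a nitrile sulfide to an alkyne.

That leaves three open questions. How high does the saddle point on the way to this ring stand above the two separated molecules? How much energy lies between the two sides of the reaction? And how far does each answer differ when the level of theory changes?

Begin with the geometries. The saddle point and the minima on both sides were optimised at B3LYP-D3(BJ)/def2-SVP, and every other level below is a single point on those geometries.

Unless something else is named, an energy here is an electronic energy at B3LYP-D3(BJ)/def2-SVP in the gas phase and a barrier is counted from the separated molecules. For this step the calculation finds a barrier that comes to 6.2 kcal/mol above the separated molecules, in electronic energy at B3LYP-D3(BJ)/def2-SVP in the gas phase. Between the two sides stands a -73.5 kcal/mol reaction energy between the separate, relaxed molecules of the two sides, in electronic energy at B3LYP-D3(BJ)/def2-SVP in the gas phase.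

Now exchange one basis set for another and leave the rest alone. The step then shows a barrier that comes to 8.5 kcal/mol above the separated molecules, in electronic energy at B3LYP-D3(BJ)/def2-TZVP//B3LYP-D3(BJ)/def2-SVP in the gas phase. For the two sides there is a -70.2 kcal/mol reaction energy between the separate, relaxed molecules of the two sides, in electronic energy at B3LYP-D3(BJ)/def2-TZVP//B3LYP-D3(BJ)/def2-SVP in the gas phase. As for the shift, in electronic energy in the gas phase, the change from B3LYP-D3(BJ)/def2-SVP to B3LYP-D3(BJ)/def2-TZVP//B3LYP-D3(BJ)/def2-SVP raises the barrier, counted from the separated molecules, by 2.3 kcal/mol.

Next, return to the basis set of the optimisation and exchange one functional for another. Here the step has a barrier that comes to 5.7 kcal/mol above the separated molecules, in electronic energy at PBE0-D3(BJ)/def2-SVP//B3LYP-D3(BJ)/def2-SVP in the gas phase. The two sides are then separated by a -84.2 kcal/mol reaction energy between the separate, relaxed molecules of the two sides, in electronic energy at PBE0-D3(BJ)/def2-SVP//B3LYP-D3(BJ)/def2-SVP in the gas phase. For this pair of levels, in electronic energy in the gas phase, the change from B3LYP-D3(BJ)/def2-SVP to PBE0-D3(BJ)/def2-SVP//B3LYP-D3(BJ)/def2-SVP moves the barrier, counted from the separated molecules, by 0.5 kcal/mol: the two values count as about the same.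

The remaining level differs from the geometry's own in functional and in basis set alike. It assigns the step a barrier that comes to 11.8 kcal/mol above the separated molecules, in electronic energy at ωB97X-D/def2-TZVP//B3LYP-D3(BJ)/def2-SVP in the gas phase. The two sides come out with a -77.3 kcal/mol reaction energy between the separate, relaxed molecules of the two sides, in electronic energy at ωB97X-D/def2-TZVP//B3LYP-D3(BJ)/def2-SVP in the gas phase. Finally, in electronic energy in the gas phase, the change from B3LYP-D3(BJ)/def2-SVP to ωB97X-D/def2-TZVP//B3LYP-D3(BJ)/def2-SVP raises the barrier, counted from the separated molecules, by 5.6 kcal/mol.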